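A: Every bond stays in place on both sides of this step, and the same drawing serves for start and end: `C1CCC(c2c(-c3cocc3)n(C[C:4]([N:3]3[CH2:7][CH2:9][O:2][C@@H:6]([CH2:1]N(C)C)[CH2:8]3)=[O:5])c3c2ccc(-c2noc([nH]2)=O)c3)CC1`.

B: What moves, then, if the atoms keep their partners?

A: What happens here is a morpholine ring moving out of its chair.

B: Walk me around that ring.

A: From C6 we pass to C8, then to the ring nitrogen N3, along C7 and C9, to the ring oxygen O2, and back to C6. C7 and C9 form the bridge between N3 and O2, while C8 joins N3 to C6.

B: And the calculation behind the numbers?

A: The source of both geometries and energies is a neural network potential named OrbMol v2.

B: What sits on the moving part?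

A: C6 is a stereocentre with a single hydrogen, and it carries C1, a methylene bearing a dimethylamino group. N3 carries the carbonyl carbon C4, with O5 on it. From C4 a methylene leads to the nitrogen of an indole. The five-membered part of that indole holds a furan ring and a cyclohexyl ring, and its benzene part holds an oxadiazolone ring.

B: The drawing gives bonds and leaves the shape open. Where does C1 stand at the start, and what shapes does the ring take?

A: In the chair, C1 on C6 is equatorial. A chair lies at the start and a twist-boat at the end.

B: How far does the ring pucker along the way?

A: The total pucker of the ring is 0.54 Å in the chair, 0.60 Å at the top of the barrier and 0.70 Å in the twist-boat.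

B: Does N3 bend out of its plane, and does the amide tilt?

A: The total of the bond angles around N3 moves from about 360° through 360° at the top of the barrier to about 360°. The tilt about N3-C4, counted from flat, is about 10° at the top of the barrier.

B: What does the climb cost?

A: Barriers count from the first minimum, as gas-phase electronic energy, if nothing else is said. The ring climbs over a 6.5 kcal/mol barrier in electronic energy. One starting conformer underlies the barrier.

B: And once thermal terms enter?

A: The same step then faces a free energy barrier of 6.9 kcal/mol at 298 K (Grimme's treatment of low modes). The potential approximates ωB97M-V with def2-TZVPD.

B: Where does the walk end?

A: Counted from the start, the final form is 3.5 kcal/mol higher in electronic energy. The ring then has a barrier of 3.0 kcal/mol in electronic energy for the way back. The free energy of the step at 298 K comes to 3.4 kcal/mol.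

B: Does that cover every route for this ring?

A: Other ways out of this chair, and the other chair, were not computed.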